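The forecaster could see the drawn structures, the list of bonds that change, the level and the medium, but it could see no number from the calculation. The step as drawn is `C=[C:6](C)[NH2:1].C[CH2:7]C>>C=[C:6](C)[CH:7](C)C.[NH3:1]`. Partner A is `C[CH2:7]C`, which bears H7 and C7, and partner B is `C=[C:6](C)[NH2:1]`, which bears N1 and C6. C6 carries the amino group, a methyl group and a double bond to a methylene end. C7 carries two methyl groups and H7. In this step the C6-N1 bond breaks and the C7-H7 bond breaks, while the C7-C6 bond forms and the H7-N1 bond forms. The amino group leaves with H7 as ammonia, and the carbon frame of partner A ends up on C6. The double bond to the methylene end stays in place on both sides of the arrow. At the transition state the reacting atoms make a ring of four atoms: C6, N1, H7 and C7.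

The forecaster pictured H7 bridging C7 and N1 in that ring. It reasoned that an exchange of two single bonds with no metal and no catalyst would be disfavoured by orbital symmetry. The groups were expected to help only a little. The forecaster argued that the nitrogen lone pair would spread into the alkene and give C6-N1 some double-bond character. That would make it harder to break than a plain amine bond, in the forecaster's view. It reasoned that C7-H7 should be the weakest carbon-hydrogen bond of partner A. The forecaster expected the new bond at C7 to gain a little help from the two methyl groups. The forecaster concluded that these points would fix a figure for the barrier. It assumed that C6-N1 would be clearly stretched at the top and that H7-N1 would be stretched as well. The forecaster judged that both old bonds would be largely broken and that both new bonds would be largely made. It concluded that the transition state would lie centrally along the path.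

Now to the optimised structures, beginning with the bond that partner B has to give up. The calculation has a C6-N1 distance of 1.39 Å at the reactant end of the path and then a C6-N1 distance of 1.49 Å at the transition state. The forecast of 1.95 Å for C6-N1 is 0.46 Å longer than the calculated value.

Next is the new bond to hydrogen, the one that makes ammonia. Computed values here are an H7-N1 distance of 1.02 Å at the product end of the path and then an H7-N1 distance of 1.07 Å at the transition state. Concerning that distance, the forecast of 1.35 Å for H7-N1 is 0.28 Å longer than the calculated value.

Two more distances complete the ring. The old bond on partner A stands at a C7-H7 distance of 1.10 Å at the reactant end of the path and then a C7-H7 distance of 1.92 Å at the transition state. The carbon-carbon contact shows a C7-C6 distance of 2.38 Å and then a C7-C6 distance of 1.52 Å at the product end of the path. The ring structure has a single imaginary frequency of 689i cm-1. Of the stretching of the four forming and breaking bonds in the imaginary mode, C7-H7 makes up 89%.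

How high is the climb to this ring? Energies are given in electronic energy at ωB97M-V/def2-TZVP//B3LYP-D3(BJ)/def2-SVP in the gas phase, unless something else is named, and a barrier is counted from the complex of the two partners. With the saddle point and the minima on both sides kept as optimised at B3LYP-D3(BJ)/def2-SVP, the barrier in electronic energy above the complex of the two partners in the gas phase comes to 87.5 kcal/mol at B3LYP-D3(BJ)/def2-SVP, 90.5 kcal/mol at M06-2X/def2-TZVP and 91.0 kcal/mol at ωB97M-V/def2-TZVP. The blind forecast of 88.0 kcal/mol for the barrier in electronic energy above the complex of the two partners at ωB97M-V/def2-TZVP//B3LYP-D3(BJ)/def2-SVP in the gas phase lies 3.0 kcal/mol under the calculated value. For the step as a whole, the calculation gives a reaction energy in electronic energy between the minima at the two ends of the path at ωB97M-V/def2-TZVP//B3LYP-D3(BJ)/def2-SVP in the gas phase that comes to -1.6 kcal/mol.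

By bond order is meant the Wiberg bond order in the IAO basis, by charge the IAO charge, at B3LYP-D3(BJ)/def2-SVP. With those two measures in hand, the question is where the charge goes and how far each bond has moved. Partner B has given up 0.16 e of charge at the transition state, and partner A has taken up 0.16 e of charge at the transition state. On the frontier orbitals, the gap from the HOMO of partner B to the LUMO of partner A at B3LYP-D3(BJ)/def2-SVP, 7.0 eV, is smaller than the gap from the HOMO of partner A to the LUMO of partner B at B3LYP-D3(BJ)/def2-SVP, 9.9 eV. The atom in transit, H7, shows a charge of 0.12 e on H7 at the reactant end of the path and then a charge of 0.29 e on H7 at the transition state.

For the two bonds at C6, the structure shows C7-C6 with a bond order of 0.27 and C6-N1 with a bond order of 0.90. For the two bonds at H7, it shows H7-N1 with a bond order of 0.73 and C7-H7 with a bond order of 0.11. Set against the ends of the path, C7-H7 has covered 88% of the way to its product bond order, and H7-N1 has covered 77% of the way to its product bond order. C7-C6 has covered 28% of the way to its product bond order, and C6-N1 has covered 21% of the way to its product bond order. Both of these bonds are less far along than in the forecast, which had C7-C6 largely made and C6-N1 largely broken. Along the path the bonds change in one stage, and along the path C7-H7 and H7-N1 change together. Along the path C7-C6 lags behind C7-H7, and along the path C6-N1 lags behind C7-C6. On average the four forming and breaking bonds stand at 53% of their change in bond order at the transition state, with a synchronicity of 0.64 at the transition state. As for the look of the saddle point, the blind forecast that the transition state would be central holds: the saddle point is central.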